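Which groups sit on the reacting atoms of `C=[C:7](/[C:4](O)=[CH:1]\N)[CH2:5][NH2:8]>>[NH:8]=[CH2:5].C=[C:7]=[C:4](O)[CH2:1]N`? As drawn, a hydroxyl group stands on C4, an amino group stands on C1, and N8 is the nitrogen of a second amino group, on the methylene carbon C5. Sorted by what happens to the bonds, this step stands with steps that start from one molecule, from two public data sets, recomputed at one level, in which likewise a carbon-hydrogen bond forms, a carbon-carbon bond breaks, a hydrogen-nitrogen bond breaks, a carbon-carbon single bond becomes a double bond, a carbon-nitrogen single bond becomes a double bond and a carbon-carbon double bond becomes a single bond. Of a structure only the changing bonds, and which of them have an atom in common, decide on membership; 10 non-hydrogen atoms is the largest member's size.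

What is the reactant? It is a diene: a double bond runs from C7 to a methylene end, a second runs from C4 to C1, and a single bond joins C7 and C4. C7 also bears C5. H8 is one of the two hydrogens on N8, and C1 bears one hydrogen of its own.

Which bonds change? C5-C7 breaks and N8-H8 breaks, while C1-H8 forms. C5-N8 rises to a double bond, C4-C7 rises to a double bond, and C4-C1 drops to a single bond. At the saddle point the reacting atoms C1, C4, C7, C5, N8 and H8 form a ring of six atoms.

What comes out? Two molecules do. C5 and N8 leave as methanimine, `[CH2:5]=[NH:8]`. The other product, `C=[C:7]=[C:4](O)[CH2:1]N`, is an allene: C7 now bears two double bonds, and C1 is a methylene carbon carrying the amino group and the former H8.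

One level throughout, B3LYP-D3(BJ)/def2-SVP, gas phase, geometries and harmonic frequencies included; in this class one molecule passes through the saddle point; each barrier is taken from the minimum at the reactant end of the path. Vibrations keep half a quantum each even at absolute zero: the zero-point energy; its change on the way to the saddle point goes into the barrier. This step's barrier goes from 61.1 kcal/mol in electronic energy to 56.5 kcal/mol with zero-point energy: by -4.6 kcal/mol. Counted over 44 of the class's steps, the correction has a median of -4.6 kcal/mol; the middle four fifths reach from -5.4 kcal/mol to -3.5 kcal/mol; the step told here lies inside that range. The rule to carry over: electronic barrier less 4.6 kcal/mol gives the barrier with zero-point energy, within 1.1 kcal/mol for at least four in five counted steps. Checked on this step itself: 56.5 kcal/mol from the rule, 56.5 kcal/mol from the calculation, a distance of 0.0 kcal/mol, inside the margin.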